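Bonds to make in `O=[C:5]=[CH2:2].C1C[CH:9]=[CH:6]O1>>O=[C:5]1[CH2:2][C@H:6]2OCC[C@@H:9]12`: C2-C6 and C5-C9 are the two that form, and the two that give up order are C2-C5 and C9-C6. As drawn, from left to right, this step is a [2+2] cycloaddition of a ketene with an alkene to a cyclobutanone.

The ketene, `O=[C:5]=[CH2:2]`: a chain of three heavy atoms, methylene carbon C2, then C5, then oxygen. C5 carries two double bonds, one to C2 and one to the oxygen, and bears no hydrogen. C2 bears two hydrogens. The carbon-oxygen double bond stands on both sides of the arrow.

The alkene, `C1C[CH:9]=[CH:6]O1`: a five-membered ring of one oxygen and four carbons, with the double bond between C6 and C9. C6 is bonded directly to the ring oxygen and bears one hydrogen. C9 also bears one hydrogen, and its other neighbour is a ring methylene. The two ring methylene groups appear nowhere in the list of bonds that change.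

Pairing of the ends: methylene carbon C2 bonds to C6, the alkene carbon next to the ring oxygen, and C5 bonds to C9. C2-C5 drops to a single bond, and C9-C6 drops to a single bond. Nothing breaks outright, and no atom is lost or gained.

New in the product, `O=[C:5]1[CH2:2][C@H:6]2OCC[C@@H:9]12`: a four-membered all-carbon ring of C2, C5, C9 and C6, sharing the C9-C6 bond with the original five-membered ring. C5 is now a ring ketone carbon, and C2 is a ring methylene. C6 bears the ring oxygen and one hydrogen, C9 bears one hydrogen, and both are drawn as stereocentres.

Gas phase, electronic energies, barriers from the separated molecules; the geometries come from B3LYP-D3(BJ)/def2-SVP. The barrier of this step: 9.9 kcal/mol at B3LYP-D3(BJ)/def2-SVP; 15.7 kcal/mol at ωB97M-V/def2-TZVP; the move, +5.8 kcal/mol. The class's own record, 87 steps computed alike: a median move of +5.5 kcal/mol, eight of ten from +4.8 kcal/mol to +6.7 kcal/mol: this step lies inside that span. For a next step of this class computed alike: add the class's median to the barrier at B3LYP-D3(BJ)/def2-SVP and allow for 1.2 kcal/mol: in eight of ten or more of these steps the sum lay that near the barrier at ωB97M-V/def2-TZVP. For this step too the sum came within the allowance: 15.4 kcal/mol, 0.3 kcal/mol from its barrier at ωB97M-V/def2-TZVP; with nothing added the two barriers lie 5.8 kcal/mol apart; this step is one of the 87 steps counted.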